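`C/[CH:5]=[S+:3]/[O-:6].O=C(c1ccco1)[CH:7]=[CH2:8]`

Which bonds have to be made and broken among C5, S3, O6, C7 and C8? Read them off the step as drawn: `C/[CH:5]=[S+:3]/[O-:6].O=C(c1ccco1)[CH:7]=[CH2:8]>>C[C@@H:5]1[S:3][O:6][C@H:7](C(=O)c2ccco2)[CH2:8]1`. The step drawn here, read from left to right, is a 1,3-dipolar cycloaddition of a sulfine (a thiocarbonyl oxide) to an alkene. This sulfine has two forms, and this step starts from the one with the larger group on carbon across from the oxygen; its barrier and reaction energy count from that form alone. What is the left-hand molecule? It is `C/[CH:5]=[S+:3]/[O-:6]`: C5 carries a methyl group and one hydrogen and is double-bonded to S3, S3 has the formal positive charge, and O6, bonded to S3, has the formal negative charge. And its partner? In `[CH2:8]=[CH:7]C(=O)c1ccco1`, C7 and C8 are joined by a double bond, C8 is a methylene end, and C7 carries one hydrogen and a carbonyl group whose carbon is bonded to a furan ring at the position next to the ring oxygen. What must you make? C5-C8 forms, and O6-C7 forms. What becomes of the double bonds? C5-S3 drops to a single bond, and C8-C7 drops to a single bond. The product, `C[C@H:5]1[CH2:8][C@@H:7](C(=O)c2ccco2)[O:6][S:3]1`, has a five-membered ring of S3, O6, C7, C8 and C5, with no formal charge on S3 or O6. C5 and C7 are stereocentres, with the methyl group on C5 and the carbonyl group on C7.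

No structure was relaxed in a solvent model: each such model acts on the gas-phase geometries as they are; every barrier here is an electronic energy at B3LYP-D3(BJ)/def2-SVP; barriers are heights above the separated molecules. The path computed for this step runs through the endo saddle point. From the gas phase to a conductor-like polarizable continuum model of toluene this step's barrier goes from 7.5 kcal/mol to 7.7 kcal/mol, a shift of +0.2 kcal/mol with the change of medium. With 492 steps of this class counted, the median shift of the barrier is +1.3 kcal/mol; eight of ten lie between +0.7 kcal/mol and +1.9 kcal/mol; this step is one of the counted; it lies below that span. With a further step of the class in view, to get the barrier in the conductor-like model of toluene, add 1.3 kcal/mol to the one in the gas phase, plus or minus 0.6 kcal/mol, the farthest that the span runs from its median; no error of a continuum model is in that margin, only the spread of the shift. Carried out on this step, the rule gives 7.5 kcal/mol plus 1.3 kcal/mol, that is 8.8 kcal/mol, while the conductor-like model of toluene gives 7.7 kcal/mol; the two lie 1.1 kcal/mol apart, outside the margin; without the 1.3 kcal/mol of the rule the gap is 0.2 kcal/mol, the smaller of the two: here the 1.3 kcal/mol takes the estimate further off. A basis as small as def2-SVP describes oxidised sulfur poorly. This step's gas-phase barrier is better taken from ωB97M-V/def2-TZVP, which on the same geometries gives 19.2 kcal/mol.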